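`C1COC([C:3](C2OCCO2)=[CH:5][CH2:8][N:2]=[N+:7]=[N-:1])O1`

Two dioxolane rings sit on C3, each joined through the carbon that lies between its two oxygens. Each of these rings has five members. C3 is double-bonded to C5, which carries one hydrogen and is joined to the methylene carbon C8. C8 holds the azide group through N2, and the azide chain runs from N2 through the central N7 to the terminal N1. The step as drawn is `C1COC([C:3](C2OCCO2)=[CH:5][CH2:8][N:2]=[N+:7]=[N-:1])O1>>C1COC([C:3](C2OCCO2)([N:1]=[N+:7]=[N-:2])[CH:5]=[CH2:8])O1`. The step drawn here, read from left to right, is a [3,3]-sigmatropic shift of an allylic azide (Winstein rearrangement). Comparing the two sides, N1-C3 forms and N2-C8 breaks. C5-C3 drops to a single bond and C8-C5 rises to a double bond. In the product, C3 carries the azide group and both dioxolane rings, and C5 and C8 make up a vinyl group. How stretched are the two reacting bonds at the transition state, how far has each come, and how does charge move between N1 and C3? How high is the barrier, and where does the step end?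

The bond that breaks starts from an N2-C8 distance of 1.48 Å at the reactant end of the path, and the bond that forms ends at an N1-C3 distance of 1.49 Å at the product end of the path. The optimised saddle point, with a single imaginary frequency of 305i cm-1, has 2.13 Å for N1-C3 and 2.09 Å for N2-C8 at the transition state. By bond order is meant the Wiberg bond order in the IAO basis, by charge the IAO charge, at B3LYP-D3(BJ)/def2-SVP. The two reacting bonds stand at an N1-C3 bond order of 0.33 at the transition state and an N2-C8 bond order of 0.37. In terms of progress, N1-C3 has made 35% of its change in bond order, and N2-C8 has made 61% of its change in bond order. The carbon chain has a C8-C5 bond order of 1.47 and a C5-C3 bond order of 1.42, and the azide chain has an N1-N7 bond order of 1.89 and an N7-N2 bond order of 1.91. Where does this structure lie between the two ends? The saddle point is central, and the path has a single stage. The nitrogen of the new bond has a charge of -0.21 e on N1 at the reactant end of the path and a charge of -0.33 e on N1 at the transition state. Its carbon partner has a charge of -0.06 e on C3 at the reactant end of the path and a charge of 0.05 e on C3 at the transition state.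

That leaves the energies. The level is ωB97M-V/def2-TZVP//B3LYP-D3(BJ)/def2-SVP in the gas phase and the energies are given in electronic energy, unless something else is named; a barrier is counted from the minimum at the reactant end of the path. The climb to the saddle point comes out as a 26.1 kcal/mol barrier in electronic energy above the minimum at the reactant end of the path at ωB97M-V/def2-TZVP//B3LYP-D3(BJ)/def2-SVP in the gas phase. For the step as a whole, the calculation finds a reaction energy of -1.6 kcal/mol in electronic energy between the minima at the two ends of the path at ωB97M-V/def2-TZVP//B3LYP-D3(BJ)/def2-SVP in the gas phase.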